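`COC(=O)[c:9]1[n:8][n:11][cH:5][n:6][n:3]1.CS[C:2]#[C:10]C`

On the left side of the step, a methyl ester group sits on C9 of the azine `COC(=O)[c:9]1[n:8][n:11][cH:5][n:6][n:3]1` and a hydrogen atom on C5, while in the alkyne `CS[C:2]#[C:10]C` C2 carries a methylthio group and C10 a methyl group; the right side is the single molecule `COC(=O)[C@@:9]12[N:8]=[N:11][C@@H:5]([N:6]=[N:3]1)[C:2](SC)=[C:10]2C`. The step drawn here, read from left to right, is a Diels-Alder reaction of an azine with an alkyne. The azine is a six-membered ring of four nitrogen atoms and two carbon atoms. Two bonds form, C9-C10 and C5-C2, and none breaks. The carbon with the ester group meets the carbon with the methyl group, and the carbon with the hydrogen atom meets the carbon with the sulfur atom. The C10-C2 triple bond drops to a double bond. In the former azine ring, C9-N3, C9-N8, N6-C5 and N11-C5 each drop to a single bond as drawn, and N3-N6 and N8-N11 each rise to a double bond. C9 and C5 are the bridgehead atoms of the bicyclic product, joined by the bridges that hold N8-N11, N3-N6 and C10-C2. On the product side, C9 is bonded to the ester carbon, N3, N8 and C10, and C5 to its hydrogen atom, N6, N11 and C2. Both bridgeheads are drawn as stereocentres with a defined configuration. Each reaction energy is the difference between the separate, relaxed molecules of the two sides: what the product side has, less what the reactant side has; in this class two molecules become one; everything here is at B3LYP-D3(BJ)/def2-SVP in the gas phase, the geometries and harmonic frequencies too. This step's reaction energy: -42.1 kcal/mol in electronic energy, -39.2 kcal/mol with zero-point energy; the correction is +2.9 kcal/mol. The correction is a change in zero-point energy, the energy that every vibration keeps even at absolute zero: where two molecules join, part of their translation and rotation turns into new vibrations, which add to the product side's zero-point energy. Across all classes, over 30,156 computed steps in which two molecules become one (none larger than 28 non-hydrogen atoms), the median correction is +4.5 kcal/mol, four in five from +3.4 kcal/mol to +5.6 kcal/mol; for a step whose class is not counted, that gives the rule by the count of molecules: electronic reaction energy plus 4.5 kcal/mol, margin 1.1 kcal/mol. That margin comes from the classes counted, most of them cycloadditions, and holds less often outside them. In this class by itself 182 steps are counted: a median correction of +3.5 kcal/mol, with four in five from +3.0 kcal/mol to +3.9 kcal/mol; the step told here stands under that range. The reaction energy with zero-point energy of a further step of this class is estimated as its electronic reaction energy plus 3.5 kcal/mol, the margin being 0.5 kcal/mol (how far that range reaches from its median: at least four in five of the counted steps stay within that margin); such a margin covers the correction alone and says nothing of how accurate either reaction energy is. On this step, by the count of molecules alone, -42.1 kcal/mol plus 4.5 kcal/mol gives -37.6 kcal/mol, which lies 1.6 kcal/mol from the computed -39.2 kcal/mol: outside the count's margin of 1.1 kcal/mol. The class's rule yields -42.1 kcal/mol plus 3.5 kcal/mol, that is -38.6 kcal/mol, and leaves 0.6 kcal/mol to the computed -39.2 kcal/mol: outside the class's margin of 0.5 kcal/mol; of the two the class's rule lands nearer.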